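`CO[C:2]1=[CH:6][C:5](=O)[C@H:4]1c1ccco1`

As drawn, the methoxy group sits on C2 and the furyl group on C4, and these two carbons are directly bonded to each other. C4 also carries one hydrogen, and its configuration is specified in the drawing. The third ring carbon next to the reacting bonds, C5, bears the carbonyl oxygen and is joined to C4 on one side and to C6 on the other. C6 carries one hydrogen and no other substituent. The furan ring is attached through the carbon next to its own oxygen.

The reactant, `COC1=CC(=O)[C@H]1c1ccco1`, is a ketone whose carbonyl carbon belongs to a four-membered carbocycle with one carbon-carbon double bond in it. With labels it reads `CO[C:2]1=[CH:6][C:5](=O)[C@H:4]1c1ccco1`: the ring runs from C2 through C6, C5 and C4 back to C2, and the drawn double bond lies between C2 and C6.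

In this reaction the ring opens: C5-C4 breaks, and no bond forms between atoms that were unconnected in the reactant. Along with that break, C5-C6 rises to a double bond, C2-C4 rises to a double bond, and C6-C2 drops to a single bond.

The product, `CO/C(C=C=O)=C\c1ccco1`, labelled `CO/[C:2]([CH:6]=[C:5]=O)=[CH:4]\c1ccco1`, is an open chain. C5 and its oxygen stand at the end of that chain as a cumulated unit, with C6 and its hydrogen next to them. The methoxy group stays on C2, now the branching carbon of the chain. The furyl group stays on C4, which keeps its one hydrogen and forms the other end of the carbon skeleton. C4 is a stereocentre in the reactant only, and the product's drawing specifies the arrangement about the double bond between C2 and C4. Within the furan ring and the methoxy group, the drawn bonds are the same in reactant and product.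

For this reaction's class there is a card, counted over 45 reactions that we computed ourselves; as drawn, each is an electrocyclic ring opening of a cyclobutenone to a vinylketene, and each has a path that joins its two ends; all of them are computed here along the path that forms the new stereogenic double bond in the (Z) form, start from a cyclobutenone with a group at position 4, and have an aryl or hetaryl group as their varied group. A barrier counts from the minimum at the reactant end of the path; all energies are electronic, at ωB97M-V/def2-TZVP//B3LYP-D3(BJ)/def2-SVP in the gas phase. Eight of ten barriers of the card lie between 21.7 kcal/mol and 32.7 kcal/mol; the median is 26.0 kcal/mol. With each member left out in turn, the median of the others misses its barrier by 3.2 kcal/mol on the mean and comes within two kcal/mol for 42% of them. The card's estimate for this reaction, made without it, comes to 26.0 kcal/mol. Calculated, the barrier is 22.7 kcal/mol. Among the card's barriers this one lies inside the span that holds eight of ten. At 3.3 kcal/mol too high, the estimate's miss is about as large as the card's mean error of 3.2 kcal/mol. At the saddle point, for C5-C4 the card's middle eight tenths run from 2.09 Å to 2.17 Å, the card's estimate is 2.13 Å, the calculated length 2.14 Å. The saddle point is central, judged by how far the bond changes have come.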